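`C[c:1]1[n:7][n:8](-c2cccc(Br)c2)[c:6](=O)[o:9]1`

Notes to self, structures first. A methyl group sits on C1, and a bromophenyl group sits on N8, its bromine meta to the ring carbon bonded to N8. C6 carries a carbonyl oxygen. N7 and O9 carry no group at all.

The starting molecule, with labels, is `C[c:1]1[n:7][n:8](-c2cccc(Br)c2)[c:6](=O)[o:9]1`. It is a five-membered ring. Going round it from the carbon with the methyl group, the order is C1, N7, N8, C6, O9, and O9 is bonded back to C1. The whole step, as drawn, is `C[c:1]1[n:7][n:8](-c2cccc(Br)c2)[c:6](=O)[o:9]1>>C[C:1]#[N+:7][N-:8]c1cccc(Br)c1.O=[C:6]=[O:9]`.

Two bonds break, both in the ring: C1-O9 breaks, and N8-C6 breaks. No bond forms between atoms that were apart in the reactant. The ring opens and falls into two molecules.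

One fragment holds C6, O9 and the carbonyl oxygen. C6-O9 rises to a double bond, and C6 then has a double bond to each of its two oxygens. This fragment is carbon dioxide, `O=C=O`.

The other fragment is the open chain `C[C:1]#[N+:7][N-:8]c1cccc(Br)c1`, made of C1, N7 and N8 and their groups. C1-N7 rises to a triple bond. As drawn, N7 carries a formal positive charge and N8 a formal negative charge, and the two cancel, leaving the product neutral overall.

The groups stay where they were. The methyl group is still on C1, now at one end of the chain. The bromophenyl group is still on N8, at the other end, with its bromine in the same place on the ring. No bond inside either group changes as drawn, and no hydrogen moves.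

33 reactions that we have computed ourselves make up a card of this reaction's class: each, as drawn, a loss of carbon dioxide from a 1,3,4-oxadiazol-2(3H)-one to a nitrile imine, each with a path that joins its two ends; all of them start from a 1,3,4-oxadiazol-2(3H)-one with a methyl, phenyl or pentafluorophenyl group at position 5 and a carbon-bound group on the nitrogen at position 3; the same holds of this reaction, which is not one of them. At ωB97M-V/def2-TZVP//B3LYP-D3(BJ)/def2-SVP in the gas phase, all energies are electronic; a barrier counts from the minimum at the reactant end of the path. On the card the middle eight tenths of the barriers run from 57.3 kcal/mol to 60.1 kcal/mol, around a median of 59.2 kcal/mol: that median is the estimate for this reaction. The card's test on itself: each member is left out in turn and given the median of the others; the mean absolute error is 0.9 kcal/mol, and 88% of the estimates lie within two kcal/mol. Computed for this reaction itself, the barrier is 59.3 kcal/mol. Against the card's middle eight tenths this barrier lies inside the span. The estimate missed by 0.1 kcal/mol, too low; that is smaller than the card's mean error of 0.9 kcal/mol. At the saddle point, C1-O9 measures 2.27 Å to 2.46 Å in eight of ten of the card's reactions; the estimate, their median, is 2.30 Å, the calculated length 2.28 Å, 0.02 Å apart; N8-C6 measures 1.66 Å to 1.78 Å in eight of ten of the card's reactions; the estimate, their median, is 1.76 Å, the calculated length 1.77 Å, 0.01 Å apart. Judged by how far the bond changes have come, the transition state is late.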